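Let us begin with what the forecaster could see, and what it could not. It had the two drawn structures, `CCNC[C:1]1(O)[NH:2][O:3]1` going to `[H]/[O+]=C(\CNCC)N[O-]`, the bonds that change, and the question. It had no geometry, no energy, no charge.

On the board the reactant is a ring of three atoms: C1, N2 and O3. C1 also carries a hydroxyl group and the methylene end of an ethylamino chain. In the drawn product the ring is gone. O3 stays on N2 and bears a formal negative charge, and the hydroxyl oxygen is drawn doubly bonded to C1 with a formal positive charge. C1-O3 breaks, and no new bond is drawn in its place.

Now the reasoning from the structures alone. The forecaster reasoned that the electron pair of the breaking bond would stay on O3. It reasoned that the hydroxyl oxygen and N2 would both push electron density toward C1 and so steady the carbon. The opening of the small ring was expected to help the reaction along. Against that, the forecaster thought that separating charge with no surroundings to steady the oxide should be costly. The product should therefore lie above the reactant, the forecaster argued, and the transition state should look like the product. From this it expected a breaking bond already stretched past the midpoint of its breaking at the saddle point. For the barrier, the forecaster judged that the cost of charge separation would be offset in part by the ring opening and by the two neighbouring heteroatoms.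

Then we turn to the calculation, geometry to start with. It gives a C1-O3 distance of 1.38 Å at the reactant end of the path, and then a C1-O3 distance of 1.99 Å at the transition state. The reacting atoms at the saddle point form the ring of three atoms that we drew, and the calculation finds a single imaginary frequency of 501i cm-1. Along the path the bonds change in one stage.

How far has the electronic structure moved at that point? A word on definitions: charges are IAO charges and bond orders are Wiberg bond orders in the IAO basis, at B3LYP-D3(BJ)/def2-SVP. The calculation gives a C1-O3 bond order of 0.33 at the transition state and a C1-N2 bond order of 1.29. By that measure C1-O3 has made 94% of its change in bond order. For the charges the calculation gives -0.34 e on O3 at the reactant end of the path and 0.49 e on C1. At the saddle point it gives -0.60 e on O3 at the transition state and 0.47 e on C1.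

Now we need energies, and the convention goes on the board: energies are given in electronic energy at ωB97M-V/def2-TZVP//B3LYP-D3(BJ)/def2-SVP in the gas phase, unless something else is named, and a barrier is counted from the minimum at the reactant end of the path. For the climb, the calculation says that on this one geometry the barrier in electronic energy above the minimum at the reactant end of the path in the gas phase comes to 31.9 kcal/mol at B3LYP-D3(BJ)/def2-SVP, 35.9 kcal/mol at M06-2X/def2-TZVP and 33.2 kcal/mol at ωB97M-V/def2-TZVP. Across the whole step the calculation gives a reaction energy of 0.6 kcal/mol in electronic energy between the minima at the two ends of the path at ωB97M-V/def2-TZVP//B3LYP-D3(BJ)/def2-SVP in the gas phase.

That leaves the three guesses, one at a time. On the breaking bond: the blind forecast of 2.05 Å for C1-O3 at the transition state came out 0.06 Å too long, which counts as a hit. On where the saddle point lies along the path: the blind forecast that the transition state would be late holds: the saddle point is late. On the height of the climb: the blind forecast of 24.0 kcal/mol for the barrier in electronic energy above the minimum at the reactant end of the path at ωB97M-V/def2-TZVP//B3LYP-D3(BJ)/def2-SVP in the gas phase came out 9.2 kcal/mol too low.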